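`C[C:3](C)=[S+:9][O-:1].FC[C:6]#[CH:5]`

Look first at the ring of five atoms in which the bonds change: C3, S9, O1, C5 and C6. The step as drawn is `C[C:3](C)=[S+:9][O-:1].FC[C:6]#[CH:5]>>C[C:3]1(C)[S:9][O:1][CH:5]=[C:6]1CF`. The step drawn here, read from left to right, is a 1,3-dipolar cycloaddition of a sulfine (a thiocarbonyl oxide) to an alkyne. Now read the two sides against each other. C3-C6 and O1-C5 are the two new bonds, so the two molecules close into one ring. C3-S9 drops to a single bond, and the triple bond C6-C5 becomes a double bond in the product.

Three questions are open. How high is the barrier to this ring closure? Which number do you mean when you say "the barrier"? And where do you start counting?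

For the energies in this case, the level is ωB97M-V/def2-TZVP//B3LYP-D3(BJ)/def2-SVP in the gas phase, the energies are given in electronic energy and a barrier is counted from the separated molecules, unless something else is named. For this saddle point, the calculation finds a barrier that comes to 23.4 kcal/mol above the separated molecules, in electronic energy at ωB97M-V/def2-TZVP//B3LYP-D3(BJ)/def2-SVP in the gas phase.

What comes next on the ladder of energies? Zero-point energy does, and with it you reach a barrier that comes to 24.6 kcal/mol above the separated molecules, in electronic energy with zero-point energy at ωB97M-V/def2-TZVP//B3LYP-D3(BJ)/def2-SVP in the gas phase.

And the enthalpy? The enthalpy of activation is the difference in enthalpy between the transition state and the starting point of the count. Here you read a barrier that comes to 24.0 kcal/mol above the separated molecules, in enthalpy at ωB97M-V/def2-TZVP//B3LYP-D3(BJ)/def2-SVP in the gas phase. At B3LYP-D3(BJ)/def2-SVP in the gas phase, enthalpy in place of electronic energy moves the barrier, counted from the separated molecules, by 0.6 kcal/mol: the two values count as about the same.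

Free energy is the next rung, and there you have a barrier that comes to 37.5 kcal/mol above the separated molecules, in free energy (harmonic, 1 atm) at ωB97M-V/def2-TZVP//B3LYP-D3(BJ)/def2-SVP in the gas phase. Treat the low modes differently and you meet a barrier that comes to 37.7 kcal/mol above the separated molecules, in free energy (low modes after Grimme, 1 atm) at ωB97M-V/def2-TZVP//B3LYP-D3(BJ)/def2-SVP in the gas phase. Change the standard state as well, and the entry becomes a barrier that comes to 35.8 kcal/mol above the separated molecules, in free energy (low modes after Grimme, 1 M) at ωB97M-V/def2-TZVP//B3LYP-D3(BJ)/def2-SVP in the gas phase.

So far, every number has started from the separated molecules. Where else can you start? The two partners also form a complex, and from that minimum you get a barrier that comes to 26.9 kcal/mol above the complex of the two partners, in electronic energy at ωB97M-V/def2-TZVP//B3LYP-D3(BJ)/def2-SVP in the gas phase. The free-energy entry with the same zero is a barrier that comes to 29.8 kcal/mol above the complex of the two partners, in free energy (low modes after Grimme, 1 atm) at ωB97M-V/def2-TZVP//B3LYP-D3(BJ)/def2-SVP in the gas phase. Counted from the complex of the two partners the barrier in electronic energy at B3LYP-D3(BJ)/def2-SVP in the gas phase is 5.7 kcal/mol higher than counted from the separated molecules. One caution: in a basis of this size each partner borrows the other's basis functions once the two are close, which lowers the complex and the transition state by a few kcal/mol against the separated molecules (basis-set superposition).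

Where does the step lead? The step has a reaction energy that comes to -44.5 kcal/mol between the minima at the two ends of the path, in electronic energy at ωB97M-V/def2-TZVP//B3LYP-D3(BJ)/def2-SVP in the gas phase. It also has a reaction energy that comes to -54.1 kcal/mol between the minima at the two ends of the path, in electronic energy at B3LYP-D3(BJ)/def2-SVP in the gas phase.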